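The ring of `C[C:6]1=[C:5](c2cccnc2)[CH2:1][S:4](=O)(=O)[CH2:3]1` has five atoms: S4 with its two oxygens, the methylene carbons C1 and C3 on either side of it, and C5 and C6, joined by the ring double bond. The pyridyl ring sits on C5, next to C1, and a methyl group sits on C6, next to C3. Neither methylene carbon carries a substituent. The reaction removes the sulfur with both oxygens as `O=[S:4]=O` and leaves the four carbons as the diene `[CH2:3]=[C:6](C)[C:5](=[CH2:1])c1cccnc1`, with C1 and C3 as its ends and C5 and C6 as its interior positions. C1-S4 and C3-S4 both break, C1-C5 and C6-C3 rise to double bonds, and C5-C6 drops to a single bond.

From these structures the forecaster reasoned that the fragment would leave in a thermally allowed pericyclic motion of six electrons. It expected one smooth stage with no hidden intermediate region. The forecaster expected the methyl and pyridyl groups to stabilize the developing diene and bring the barrier down. The forecaster mistakenly held that the pyridyl ring should also delocalize the charge and spin building at C1 as C1-S4 stretches, since C1 is attached to C5; in fact C5 is the middle carbon of the allyl unit, so charge or spin at C1 would spread to C6, not into the pyridyl ring. On that mistaken premise, the forecaster thought that the electron-poor pyridine would help a little in stabilizing a loosened carbon. C1-S4 was expected to lengthen ahead of C3-S4 for the same reason. The forecaster pictured a central transition state with both carbon-sulfur bonds stretched.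

What remains is to follow the two carbon-sulfur bonds from the reactant end of the path to its product end. What follows is electronic energy at B3LYP-D3(BJ)/def2-SVP in the gas phase wherever nothing else is named, with each barrier counted from the minimum at the reactant end of the path. Bond orders are Wiberg bond orders in the IAO basis.

The molecule can be watched through the distance from sulfur to each methylene carbon and through the bond order that goes with it. On the climb, at 25% of the stretch of the path in which the bonds change the electronic energy at B3LYP-D3(BJ)/def2-SVP in the gas phase is 13.2 kcal/mol above the minimum at the reactant end of the path, with C1-S4 at 2.08 Å (bond order 0.58), C3-S4 at 1.94 Å (0.66).

The next thing to look at is the same pair of bonds at the top of the energy profile. Where does the transition state lie? The transition state comes at 54% of the stretch of the path in which the bonds change. In the structure at the top, at 54% of the stretch of the path in which the bonds change the electronic energy at B3LYP-D3(BJ)/def2-SVP in the gas phase is 20.6 kcal/mol above the minimum at the reactant end of the path, with C1-S4 at 2.41 Å (bond order 0.30), C3-S4 at 2.18 Å (0.43).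

The height of this saddle point comes out as a barrier of 20.6 kcal/mol in electronic energy above the minimum at the reactant end of the path at B3LYP-D3(BJ)/def2-SVP in the gas phase. Beside it stands a barrier of 35.0 kcal/mol in electronic energy above the minimum at the reactant end of the path at ωB97M-V/def2-TZVP//B3LYP-D3(BJ)/def2-SVP in the gas phase. For the height of the climb, the blind forecast of 33.0 kcal/mol for the barrier in electronic energy above the minimum at the reactant end of the path at B3LYP-D3(BJ)/def2-SVP in the gas phase came out 12.4 kcal/mol too high. As for the place of the saddle point on the path, the blind forecast that the transition state would be central holds: judged by how far the bond changes have come, the transition state is central. The forecast that the path would run in one stage holds: the path has a single stage.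

Do the two carbon-sulfur bonds change together or one after the other? C1-S4 is half changed at 46% of the stretch of the path in which the bonds change, and C3-S4 is half changed at 56% of that stretch. The blind forecast that C1-S4 would change before C3-S4 along the path has the numbers leaning in its favor: they put C1-S4 ahead, though not by enough on every measure for a firm call.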